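What stands at the reactant end of the path, before any bond has started to change? A single open-chain molecule, a diazo ketone with an acetate ester at the other end of its chain. The reaction as drawn takes it to a ketene and dinitrogen: `CC(=O)OC[CH2:6][C:3](=O)[CH:9]=[N+:2]=[N-:5]>>CC(=O)OC[CH2:6][CH:9]=[C:3]=O.[N:2]#[N:5]`.

The step drawn here, read from left to right, is a Wolff rearrangement.

What does the reactant hold at its reacting atoms? C3 is the ketone's carbonyl carbon, double-bonded to its oxygen and single-bonded to two carbons, C6 and C9. C9 is the diazo carbon: it bears one hydrogen, and it is bonded to C3 on one side and to N2 on the other. N2 carries the formal positive charge, and N5, at the end of the chain, carries the formal negative charge. C6 is a methylene carbon with two hydrogens.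

What sits next to these atoms? Apart from C3, C6 is bonded to a further methylene carbon, and that carbon bears the oxygen of the acetate ester. The ester's own bonds stand outside the list of those that change.

Which bonds are made and which are lost? C6-C9 forms, a new carbon-carbon bond between the methylene carbon and the diazo carbon. C6-C3 breaks, so the chain moves off the carbonyl carbon. C9-N2 breaks, and the two nitrogens depart as one molecule. Two further bonds change their order: C3-C9 rises to a double bond, and N2-N5 rises to a triple bond. All five changes belong to the same step.

What stands at the product end? One product is the ketene `CC(=O)OC[CH2:6][CH:9]=[C:3]=O`. In it, C9 holds C6, its hydrogen and a double bond to C3, while C3 holds C9 and its oxygen, both by double bonds. The other product is dinitrogen, `[N:2]#[N:5]`, made of N2 and N5. Neither product bears a formal charge. The acetate ester group stands in the ketene as it stood in the reactant, on the methylene carbon next to C6.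

At B3LYP-D3(BJ)/def2-SVP in the gas phase: electronic energies, counted from the minimum at the reactant end of the path; a bond's progress is the share made of its change in Wiberg bond order between the path's two ends. The step has a barrier of 44.7 kcal/mol and a reaction energy of -24.1 kcal/mol. The saddle point has C6-C9 at 2.22 Å (bond order 0.19), C6-C3 at 1.61 Å (bond order 0.79) and C9-N2 at 2.24 Å (bond order 0.19).

41%: so far, on the mean, the three forming and breaking bonds have come at the saddle point; over 90 steps of the class, computed alike, the median is 40%, and the middle eight tenths run from 39% to 41%: this step lies at the upper edge of that span. Of these steps the half with a reaction energy of -23.2 kcal/mol or under has its saddle points at a median of 40%, the other half at 40%: in this class the two halves do not part clearly; this step is of the more downhill half. From class to class: of the 87 classes computed alike, the third whose median reaction energies are the most downhill (-107.9 kcal/mol to -31.5 kcal/mol) has its classes' saddle points at a median of 27%, the middle third 39%, the third at the uphill end (-9.5 kcal/mol to +39.7 kcal/mol) 51%; this step's class, at -23.2 kcal/mol, is of the middle third; for related steps textbooks know this direction, the more downhill the earlier the saddle point, as the Hammond postulate. B3LYP-D3(BJ)/def2-SVP puts this step's barrier too high: on the same geometries ωB97M-V/def2-TZVP gives 34.4 kcal/mol. For steps of this kind ωB97M-V/def2-TZVP puts the reaction energy about 10 kcal/mol lower than B3LYP-D3(BJ)/def2-SVP does, which would make it about -34 kcal/mol for this step. At ωB97M-V/def2-TZVP the median reaction energy for this step's class would be about -33 kcal/mol in place of -23.2 kcal/mol.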